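Student: How high is the barrier for this sulfonyl azide and this alkyne, and how much does the answer depend on the level of theory?

Tutor: Start with the drawing: `CS(=O)(=O)[N:3]=[N+:2]=[N-:6].CC(=O)[C:9]#[CH:8]>>CC(=O)[c:9]1[n:3](S(C)(=O)=O)[n:2][n:6][cH:8]1`. On the azide, N3 carries the methylsulfonyl group, N2 is the middle nitrogen with its formal positive charge, and N6 is the terminal nitrogen with its formal negative charge. On the alkyne, C9 carries the acetyl group and C8 carries a hydrogen. Two bonds form, N3-C9 and N6-C8, and each of them joins an end of the azide to a carbon of the alkyne. The product is a five-membered ring of C9, N3, N2, N6 and C8. The acetyl group stays on C9 and the methylsulfonyl group stays on N3. These two atoms are now bonded, so the two groups sit on neighbouring ring atoms.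

As drawn, from left to right, this step is a 1,3-dipolar cycloaddition of an azide to an alkyne.

Now to your question. The saddle point and the minima on both sides were optimised at B3LYP-D3(BJ)/def2-SVP. The other two levels, M06-2X/6-31G(d) and M06-2X/def2-TZVP, are single points on those geometries. That leaves three things to ask. How high is the barrier at the level of the optimisation? What does each single point give for it? And how far does each of those numbers lie from the first one?

Unless something else is named, barriers are counted from the separated molecules and given in electronic energy, in the gas phase, at B3LYP-D3(BJ)/def2-SVP. For the level of the optimisation, the calculation finds an 8.7 kcal/mol barrier above the separated molecules, in electronic energy at B3LYP-D3(BJ)/def2-SVP in the gas phase. Next comes a 14.0 kcal/mol barrier above the separated molecules, in electronic energy at M06-2X/6-31G(d)//B3LYP-D3(BJ)/def2-SVP in the gas phase. The remaining single point gives a 19.3 kcal/mol barrier above the separated molecules, in electronic energy at M06-2X/def2-TZVP//B3LYP-D3(BJ)/def2-SVP in the gas phase.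

The step as a whole, from the two reactants to the ring, has its own three numbers. The optimisation level yields a reaction energy of -69.5 kcal/mol between the separate, relaxed molecules of the two sides, in electronic energy at B3LYP-D3(BJ)/def2-SVP in the gas phase. The next single point brings a reaction energy of -72.4 kcal/mol between the separate, relaxed molecules of the two sides, in electronic energy at M06-2X/6-31G(d)//B3LYP-D3(BJ)/def2-SVP in the gas phase. The last one brings a reaction energy of -62.5 kcal/mol between the separate, relaxed molecules of the two sides, in electronic energy at M06-2X/def2-TZVP//B3LYP-D3(BJ)/def2-SVP in the gas phase.

Back to the barrier, and to the last of your questions: set each single point beside the level of the optimisation, in the same order as before. In electronic energy in the gas phase, the change from B3LYP-D3(BJ)/def2-SVP to M06-2X/6-31G(d)//B3LYP-D3(BJ)/def2-SVP raises the barrier, counted from the separated molecules, by 5.3 kcal/mol. For the remaining level, in electronic energy in the gas phase, the change from B3LYP-D3(BJ)/def2-SVP to M06-2X/def2-TZVP//B3LYP-D3(BJ)/def2-SVP raises the barrier, counted from the separated molecules, by 10.6 kcal/mol.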